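Notes to self on a pair of carbonyl shifts. Reading the drawings: the amino member is `C=[C:1]([C:3](N)=O)/[C:9](C)=[CH:6]/O` and the hydrogen member is `C=[C:1]([CH:3]=O)/[C:9](C)=[CH:6]/O`. In both, C1 carries a terminal methylene group, the carbonyl carbon C3 and C9. C9 bears a methyl group and is doubly bonded to C6, and C6 bears a hydroxyl group. The one change sits directly on C3: an amino group in one member, a hydrogen in the other. C3 is the atom that swaps partners, which puts the change on a reacting atom itself.

Setting reactant and product side by side, for the amino member `C=[C:1]([C:3](N)=O)/[C:9](C)=[CH:6]/O>>C=[C:1]=[C:9](C)[CH:6](O)[C:3](N)=O`: C3-C1 breaks and C3-C6 forms. C1-C9 rises to a double bond, and C9-C6 drops to a single bond. The product has an allene unit through C1 and a tetrahedral C6 with hydroxyl and carbonyl groups on it. At the saddle point the four reacting atoms C1, C9, C6 and C3 make a ring of four.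

What would one expect from the structures alone? The forecaster pictured C3 as weakly bound to both C1 and C6 at once, and it reasoned that the quality of this bridging would decide the barrier. The forecaster argued that a carbonyl carbon with hydrogen on it should take up electron density readily. With an amino group on it, the forecaster thought the nitrogen lone pair would feed into the carbonyl and make C3 a poorer taker. It also expected the amide unit to resist twisting into a bridging arrangement. The forecaster concluded that the hydrogen member should have the lower barrier, and it guessed a size for the gap between the two barriers.

Conventions before any energy: what follows is electronic energy at B3LYP-D3/TZVP in the gas phase wherever nothing else is named, with each barrier counted from the reactant as the data set optimised it on its own. The energies are the RGD1 data set's own, at B3LYP-D3/TZVP; the set assigned each saddle point to its reaction with a trained classifier and reports no path followed from any of them at a DFT level; bond orders and charges are ours, at B3LYP-D3(BJ)/def2-SVP on the data set's geometries.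

On which member: the blind forecast that the hydrogen member would have the lower barrier holds: the barrier in electronic energy at B3LYP-D3/TZVP in the gas phase (above the reactant as the data set optimised it on its own) for the hydrogen member, 68.5 kcal/mol, is lower than that for the amino member, 91.6 kcal/mol. For the pair the calculation gives this difference: the barrier in electronic energy at B3LYP-D3/TZVP in the gas phase (above the reactant as the data set optimised it on its own) of the amino member lies 23.1 kcal/mol above that of the hydrogen member. On the size of the gap: the blind forecast of 4.0 kcal/mol for the gap by which the hydrogen member would lie below the other, both barriers taken in electronic energy at B3LYP-D3/TZVP in the gas phase (above the reactant as the data set optimised it on its own), came out 19.1 kcal/mol too small.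

Now the two transition states. For what follows, the charges are IAO charges and the bond orders are of Wiberg's kind, in the IAO basis, at B3LYP-D3(BJ)/def2-SVP on the data set's geometries. On position, the transition state is central in both members. On the forming and breaking bonds, the two members are about the same in the mean share of their change in bond order that the two forming and breaking bonds have made and the synchronicity, all at the transition state.

The varied group stands on C3. The charge there comes next in the calculation: the charge on C3 at the transition state of the hydrogen member, 0.19 e, is more negative than that at the transition state of the amino member, 0.41 e. For C6, the atom that receives C3, the charge on C6 at the transition state of the amino member, 0.02 e, is more negative than that at the transition state of the hydrogen member, 0.05 e.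

On the product side of the step, the calculation gives that the reaction energy in electronic energy at B3LYP-D3/TZVP in the gas phase (between the molecules of the two sides, each as the data set optimised it on its own) for the amino member, 12.2 kcal/mol, is lower than that for the hydrogen member, 18.9 kcal/mol.

That leaves C1, the atom that gives up C3: the charge on C1 at the transition state of the hydrogen member, -0.04 e, is more positive than that at the transition state of the amino member, -0.09 e. Does the charge on C1 go along with the barrier here?

In this pair the lower barrier in electronic energy at B3LYP-D3/TZVP in the gas phase goes with the less negative charge on C1 at the transition state.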